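Start with the groups around the reacting atoms, in this drawing: `Clc1cccc(/[CH:8]=[CH:3]\[O:4][CH2:9][CH:1]=[CH2:6])c1>>Clc1cccc([C@H:8]([CH2:6][CH:1]=[CH2:9])[CH:3]=[O:4])c1`. On the left, C8 carries the aryl ring, whose chlorine stands meta to the chain, and C8 is double-bonded to C3. C3 carries the ether oxygen O4, and the drawing places the aryl ring and O4 cis across that double bond. O4 is bonded on its other side to C9, a methylene group. C9 is bonded to C1, and C1 is double-bonded to the terminal methylene C6. A synthetic chemist reads this as an allyl vinyl ether, the starting material of a Claisen rearrangement. The chain C8, C3, O4, C9, C1, C6 has its two alkenes at the ends, with the oxygen and the methylene group between them.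

On the right, the connections have shifted. C8-C6 is the new bond, joining the two ends of the chain, and O4-C9 breaks. C3-O4 rises to a double bond, which makes C3 an aldehyde carbon. C9-C1 rises to a double bond as well, with C9 as the new terminal methylene. C8-C3 and C1-C6 each drop to a single bond. C8 ends up as a stereocentre bearing the aryl ring, the aldehyde group, the allyl chain and one hydrogen. One bond forms, one breaks, and the whole change runs through a single saddle point, where the reacting atoms form a ring of six atoms in a chair. Neither side of the drawing has a formal charge.

No structure was relaxed in a solvent: each number there rests on single points at the gas-phase geometries and is set against the gas phase; energies are electronic, at B3LYP-D3(BJ)/def2-SVP, the barrier counted from the minimum at the reactant end of the path; 0.5 kcal/mol or less counts as about the same. For this chair the calculation finds a barrier of 25.2 kcal/mol in the gas phase. The chlorine stays on the aryl ring on both sides of the drawing. In acetonitrile the conductor-like model lowers the barrier by 0.4 kcal/mol and SMD leaves it unchanged to the tenth of a kcal/mol: both count as about the same as in the gas phase. In toluene the conductor-like model lowers the barrier by 0.2 kcal/mol and SMD raises it by 0.1 kcal/mol: both count as about the same as in the gas phase. Between the two solvents in the conductor-like model the barrier differs by 0.2 kcal/mol, which counts as about the same. By charge is meant the IAO charge. The labelled atoms are C8, C3, O4, C9, C1 and C6 as drawn, and at them C8-C6 forms, O4-C9 breaks, C3-O4 and C9-C1 rise to double bonds, and C8-C3 and C1-C6 drop to single bonds. The labelled atoms bear 0.20 e more charge, whatever its sign, at the transition state than at the reactant end of the path. Of every 100 steps computed alike whose labelled atoms bear over 0.10 e more charge, signs aside, at the transition state, acetonitrile in the conductor-like model lowers the barrier in 64, leaves it about the same in 20 and raises it in 16: this step is one of the 20 with about the same barrier; in SMD acetonitrile leaves this step's barrier about the same.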